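`CN(C)[C:8](/[CH:9]=[CH:2]\[CH:3]=[CH2:7])=[CH2:1]`

The dimethylamino group is the one substituent on the carbon chain of this reactant, and it sits on C8, an inner carbon of the chain, directly next to the methylene end C1. Its nitrogen carries two methyl groups and is joined to C8 by a single bond. Every other position on the chain holds hydrogen: C1 and C7 are the two methylene ends, and C9, C2 and C3 each bear one hydrogen. The reactant is `CN(C)[C:8](/[CH:9]=[CH:2]\[CH:3]=[CH2:7])=[CH2:1]`. Read along its backbone, it is an open chain of six carbons in the order C1, C8, C9, C2, C3, C7, with three double bonds drawn: between C1 and C8, between C9 and C2, and between C3 and C7. The central double bond, between C9 and C2, is drawn with C8 and C3 cis to each other.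

In the reaction, C7-C1 forms as a new bond and joins the two ends of the chain. In the same step, C3-C2 rises to a double bond and C9-C8 rises to a double bond, while C7-C3 drops to a single bond, C2-C9 drops to a single bond and C8-C1 drops to a single bond. No hydrogen moves, and nothing enters or leaves.

The product is `CN(C)[C:8]1=[CH:9][CH:2]=[CH:3][CH2:7][CH2:1]1`. Its ring is six-membered, made of carbon alone, and holds two conjugated double bonds. The dimethylamino group stays on C8, which is now a ring carbon at one end of that diene, with C9 on one side and C1 on the other. The two former methylene ends, C1 and C7, are neighbouring methylene groups of the ring, and C7 is also bonded to C3.

As drawn, this reaction is a 6 pi electrocyclic ring closure; a card of that class is counted over 39 such reactions that we have computed ourselves, each with a path that joins its two ends; all of them start from a 2-substituted hexatriene. Energies are electronic energies at ωB97M-V/def2-TZVP//B3LYP-D3(BJ)/def2-SVP in the gas phase; a barrier counts from the minimum at the reactant end of the path. From 21.2 kcal/mol to 24.1 kcal/mol run the middle eight tenths of the card's barriers; the median of all is 22.8 kcal/mol. Tried on its own members, each left out in turn, the median of the others misses the calculated barrier by 1.0 kcal/mol on the mean; 90% of these estimates lie within two kcal/mol. For this reaction the estimate, the median of the other members, is 22.8 kcal/mol. Calculated, the barrier is 24.6 kcal/mol. That lies over the upper end of the span of the card's middle eight tenths. The estimate came out 1.8 kcal/mol too low, a miss larger than the card's mean error of 1.0 kcal/mol. At the saddle point, C7-C1: between 2.27 Å and 2.29 Å in eight of ten of the card's reactions, 2.28 Å by the card's estimate, 2.29 Å in the calculation. By how far its bonds have changed, this is an early transition state.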